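`FC(F)(F)[C:2]1=[CH:7][C@@H:9](C2CC2)[O:5]1>>FC(F)(F)[C:2](/[CH:7]=[CH:9]/C1CC1)=[O:5]`

`CC(C)[C@H:9]1[CH:7]=[C:2](C(F)(F)F)[O:5]1>>CC(C)/[CH:9]=[CH:7]/[C:2](C(F)(F)F)=[O:5]`

The two reactions drawn here belong to one class: read from left to right, each is a four-electron ring opening of a 2H-oxete.

Same in both: the ring, its atoms and the trifluoromethyl group. Each reactant is a four-membered ring of one oxygen and three carbons, with one carbon-carbon double bond inside it. Going round the ring: C2 carries the trifluoromethyl group and is double-bonded to C7, C7 carries one hydrogen and is joined to C9, C9 is joined to O5, and O5 is bonded to C2. Bond changes, for both: O5-C9 breaks, which opens the ring. O5-C2 rises to a double bond, C7-C9 rises to a double bond, and C2-C7 drops to a single bond. No bond forms between atoms that were apart. The one difference is the group on C9: a three-membered carbon ring in the cyclopropyl member, joined through one of its carbons, and a carbon bearing two methyl groups in the isopropyl member. This group sits directly on a reacting atom, the one that loses its bond to O5, and it lies outside the ring. C9 also carries one hydrogen. Each product is an open-chain enone: a trifluoromethyl ketone with C2 as the carbonyl carbon and O5 as its oxygen, and C7-C9 as the alkene, drawn trans, with the varied group still on C9.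

One set of geometries, from the gas phase, serves both media; a gap is called only where it is larger than 1.0 kcal/mol; electronic energy and the level B3LYP-D3(BJ)/def2-SVP apply to every barrier here; either member's barrier starts from the reactant at its lowest located minimum.

In the gas phase, the cyclopropyl member has a barrier of 17.5 kcal/mol and the isopropyl member one of 22.9 kcal/mol, a gap of 5.4 kcal/mol with the cyclopropyl member as the lower.

In a conductor-like polarizable continuum model of toluene the barrier is 16.0 kcal/mol for the cyclopropyl member and 21.8 kcal/mol for the isopropyl member; the gap is 5.8 kcal/mol, and the lower barrier is the cyclopropyl member's.

From the gas phase to the conductor-like model of toluene the cyclopropyl member's barrier moves by -1.5 kcal/mol and the isopropyl member's by -1.1 kcal/mol: the gap (the isopropyl member's barrier less the cyclopropyl member's) goes from +5.4 kcal/mol to +5.8 kcal/mol and so moves by 0.4 kcal/mol.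

Taking the counted pairs of the class together, 367 pairs of 263 reactions, a barrier's move has a median size of 1.0 kcal/mol, a gap's move one of 0.2 kcal/mol, and eight of ten gaps move by no more than 0.5 kcal/mol; of the 295 pairs whose gap is called in the gas phase, the order in the conductor-like model of toluene is the same in 288, the reverse in none and too close to call in 7; this pair is among those counted.

For a further pair of this class, what the gap is in the gas phase serves as the estimate in the conductor-like model of toluene, and eight of ten stay within 0.5 kcal/mol of that; the barriers themselves move at least twice as far: 1.0 kcal/mol in the median against 0.2 kcal/mol; these numbers are on the change of medium alone, not on how true the continuum model is.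

For this pair the gap's move is 0.4 kcal/mol: within the 0.5 kcal/mol that covers eight cases of ten; the cyclopropyl member has the lower barrier in the gas phase and in the conductor-like model of toluene alike: the order holds.

How often such an estimate holds was counted on some computed cases of the class; for further cases it may hold less often.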